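The bonds to track in `C[C@H:5]1[CH:1]=[C:4](c2ccncc2)[O:9]1>>C/[CH:5]=[CH:1]/[C:4](c1ccncc1)=[O:9]` are O9-C5, O9-C4, C1-C5 and C4-C1. O9-C5 breaks, and that opens the ring. O9-C4 rises to a double bond, C1-C5 rises to a double bond, and C4-C1 drops to a single bond. No new sigma bond forms anywhere, so this is one molecule reorganising itself.

Substituents, for later me: the reactant is a four-membered ring holding one oxygen. C4 carries the pyridine ring, C5 carries the methyl group and a hydrogen, and C1 carries a hydrogen. In the product C4 is the carbonyl carbon.

The step drawn here, read from left to right, is a four-electron ring opening of a 2H-oxete.

Questions for the saddle point: how long is the breaking bond there, how far have the other three bonds moved, and which end of the breaking bond takes up charge?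

In the calculation the ring bond goes from O9-C5 at 1.48 Å at the reactant end of the path to O9-C5 at 1.97 Å at the transition state. The charges are IAO charges and the bond orders are of Wiberg's kind, in the IAO basis, at B3LYP-D3(BJ)/def2-SVP. The breaking bond stands at a bond order of 0.51 for O9-C5 at the transition state. Around the rest of the ring, the optimised structure has a bond order of 1.32 for O9-C4, a bond order of 1.24 for C1-C5 and a bond order of 1.46 for C4-C1. O9-C5 has made 46% of its change in bond order. This is a central transition state, and the path runs in one stage.

Now the charges at the two ends of the breaking bond. The oxygen carries -0.39 e on O9 at the reactant end of the path and then -0.46 e on O9 at the transition state. The carbon carries 0.13 e on C5 at the reactant end of the path and then 0.12 e on C5 at the transition state.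

Next, how high is the climb, and where does the step end? The level is ωB97M-V/def2-TZVP//B3LYP-D3(BJ)/def2-SVP in the gas phase and the energies are given in electronic energy, unless something else is named; a barrier is counted from the reactant at its lowest located minimum. The ring opening costs a barrier of 25.8 kcal/mol in electronic energy above the reactant at its lowest located minimum at ωB97M-V/def2-TZVP//B3LYP-D3(BJ)/def2-SVP in the gas phase. Past the saddle point comes a -22.0 kcal/mol reaction energy in electronic energy between the separate, relaxed molecules of the two sides at ωB97M-V/def2-TZVP//B3LYP-D3(BJ)/def2-SVP in the gas phase.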